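`CC1(C)N[C@H:2]1[C:4]#[N:1]`

Which bonds between C2, C4 and N1 have to be made and broken in `CC1(C)N[C@H:2]1[C:4]#[N:1]>>CC1(C)N[C@H:2]1[N+:1]#[C-:4]`? Sorted by what happens to the bonds, this step stands with steps that start from one molecule, from two public data sets, recomputed alike, in which likewise a carbon-nitrogen bond forms and a carbon-carbon bond breaks. The class takes in which changing bonds share an atom and leaves out all else in a structure; in size the members go up to 10 non-hydrogen atoms.

What is the starting molecule? It is an aziridine, a three-membered ring of two carbons and one nitrogen. The ring nitrogen bears one hydrogen. One ring carbon bears two methyl groups. The other ring carbon, C2, bears one hydrogen and a cyano group.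

What sits at the reacting atoms? C2 is bonded to the ring nitrogen, to the ring carbon with the two methyl groups, to its hydrogen and to C4. C4 is the carbon of the cyano group, joined to N1 by a triple bond. N1 is the terminal atom of that group and has no other neighbour. Neither C4 nor N1 carries a formal charge.

Which bonds change? C2-C4 breaks and C2-N1 forms, and the two changing bonds share C2. The cyano group ends up attached to the ring through its other end.

What is new in the product? It is an isocyanide, and C2 now bears N1 in place of C4. N1 carries a formal positive charge, and C4, now the terminal atom, carries a formal negative charge.

Counted from the minimum at the reactant end of the path: electronic energies, gas phase, geometries from B3LYP-D3(BJ)/def2-SVP throughout.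

61.6 kcal/mol at B3LYP-D3(BJ)/def2-SVP, 58.0 kcal/mol at ωB97M-V/def2-TZVP: this step's barrier moves by -3.6 kcal/mol between the two. Among the 297 steps of its class computed alike the median move is -1.9 kcal/mol; between -5.2 kcal/mol and +5.7 kcal/mol lie eight of ten: this step lies inside that span. Here the allowance outweighs the class's median move, -1.9 kcal/mol; the barrier at ωB97M-V/def2-TZVP of a next step computed alike is estimated by its barrier at B3LYP-D3(BJ)/def2-SVP with the class's median added, give or take 7.6 kcal/mol: eight of ten or more of the counted steps lay inside. If nothing is added, this step's barrier at B3LYP-D3(BJ)/def2-SVP is 3.6 kcal/mol off the one at ωB97M-V/def2-TZVP; the class's median added gives a sum of 59.7 kcal/mol, 1.7 kcal/mol away: within the allowance. This step is one of the 297 steps counted.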